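How far does the barrier of this step move between two kinds of calculation, and what do I allow for on a next step of its class?

Let us start with the groups drawn at the reacting atoms in `COC[S@@:3](=O)[O:7][CH2:4][C:1]#[CH:5]>>COC[S:3](=O)([CH:5]=[C:1]=[CH2:4])=[O:7]`. The step drawn here, read from left to right, is a [2,3] rearrangement of a propargyl sulfinate to an allenyl sulfone.

In the reactant, S3 carries a methoxymethyl group, one doubly bonded oxygen and O7. O7 links S3 to the methylene carbon C4, and C4 stands next to the triple bond C5-C1, whose terminal carbon C5 bears one hydrogen. The new bond is C5-S3, and C4-O7 breaks. At the saddle point the reacting atoms form a ring of five atoms. In the product, C5-C1 is a double bond, C1-C4 rises to a double bond, and C4 is a terminal methylene of the allene. O7-S3 rises to a double bond, so S3 bears two doubly bonded oxygens.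

Gas phase, electronic energies, barriers from the reactant at its lowest located minimum; the geometries come from B3LYP-D3(BJ)/def2-SVP. This step's barrier is 30.9 kcal/mol at M06-2X/def2-TZVP and 27.5 kcal/mol at ωB97M-V/def2-TZVP: it moves by -3.4 kcal/mol. Of its class 85 steps are computed alike: for them that move has a median of -2.7 kcal/mol, and eight of ten lie between -3.8 kcal/mol and -1.9 kcal/mol: this step lies inside that span. For a next step computed alike, put the ωB97M-V/def2-TZVP barrier at the M06-2X/def2-TZVP barrier plus the class's median, allowance 1.1 kcal/mol: eight of ten or more of the counted steps lay inside. Left as they are, this step's two barriers are 3.4 kcal/mol apart; the sum comes to 28.2 kcal/mol with the median, 0.7 kcal/mol away: within the allowance. This step is itself among the 85 steps counted.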